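`O=[N+]([O-])/[CH:9]=[CH:7]\[O:1][CH2:4][CH:5]=[CH2:2]`

C9-C2 has to form and O1-C4 has to break; these are the two bonds made and lost in this step. In the same step, C7-O1 rises to a double bond, C4-C5 rises to a double bond, C9-C7 drops to a single bond and C5-C2 drops to a single bond.

The starting molecule is `O=[N+]([O-])/[CH:9]=[CH:7]\[O:1][CH2:4][CH:5]=[CH2:2]`, an open-chain ether, neutral overall, with O1 as the ether oxygen. On one side of O1 stands C7, which carries one hydrogen and is double-bonded to C9. C9 carries one hydrogen and the nitro group, so that group sits directly on a reacting atom. The nitro group and O1 are drawn on the same side of the C9-C7 double bond. On the other side of O1 stands C4, a methylene carbon. It is joined to C5, which carries one hydrogen and is double-bonded to C2, a methylene end. Apart from the nitro group, the reacting carbons carry only hydrogens.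

Written as a row, the atoms run C9, C7, O1, C4, C5, C2, so C9 and C2 are the two ends of the row. At the transition state, these reacting atoms form a chair-shaped ring of six atoms.

The product is `O=[N+]([O-])[C@@H:9]([CH2:2][CH:5]=[CH2:4])[CH:7]=[O:1]`, again an open chain, and an aldehyde. C7 keeps its hydrogen and is the aldehyde carbon, with O1 as its oxygen. C9 stands next to it and keeps both its hydrogen and the nitro group. Its fourth substituent is the three-carbon chain, attached through the methylene carbon C2. That chain continues to C5 and ends at C4, now a methylene end double-bonded to C5. C9 is a stereocentre in the product, drawn with one configuration.

This reaction's class has a card, which rests on 51 reactions of our own computing; each is, as drawn, a Claisen-type [3,3]-sigmatropic rearrangement of an allyl vinyl or allyl aryl ether, sulfide or amine, and has a path that joins its two ends; all of them are computed here along the path that passes through a chair-shaped saddle point, start from a 1-substituted allyl vinyl ether, and vary in the (Z) group on the end carbon of the vinyl part. The level is ωB97M-V/def2-TZVP//B3LYP-D3(BJ)/def2-SVP in the gas phase, the energies are electronic, and a barrier counts from the minimum at the reactant end of the path. The card's median barrier is 31.1 kcal/mol, and eight of ten of its barriers lie between 29.6 kcal/mol and 32.0 kcal/mol. How far such an estimate carries, the members show: left out in turn and given the median of the others, they are missed by 0.8 kcal/mol on the mean; for 94% of them the estimate lies within two kcal/mol. This reaction's own estimate, made without it, is 31.1 kcal/mol. The barrier from the calculation itself is 31.3 kcal/mol. That lies inside the span of the card's middle eight tenths. The estimate is 0.2 kcal/mol too low; this miss is smaller than the card's mean error, 0.8 kcal/mol. At the saddle point, for C9-C2 the card's middle eight tenths run from 2.38 Å to 2.48 Å, the card's estimate is 2.42 Å, the calculated length 2.37 Å; for O1-C4 the card's middle eight tenths run from 1.93 Å to 2.01 Å, the card's estimate is 1.98 Å, the calculated length 1.98 Å. The saddle point is central, judged by how far the bond changes have come.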